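The first partner, `[H]/[N:2]=[CH:5]\CC`, is an imine whose carbon C5 carries one hydrogen and an ethyl group, while its nitrogen N2 carries one hydrogen. The second partner, `[NH2:8][CH:9]=O`, is formamide: the carbon C9 bears a doubly bonded oxygen, the hydrogen H9 and the nitrogen N8, and N8 bears H8 and a further hydrogen. With labels the step is written `[H]/[N:2]=[CH:5]\CC.O=[CH:9][NH2:8]>>CC[CH2:5][NH2:2].O=[C:9]=[NH:8]`. Two hydrogens cross from one molecule to the other. C9-H9 breaks and C5-H9 forms, which puts H9 on the imine carbon. N8-H8 breaks and N2-H8 forms, which puts H8 on the imine nitrogen. The products are `CC[CH2:5][NH2:2]` and `[NH:8]=[C:9]=O`. C5-N2 drops to a single bond, and N8-C9 rises to a double bond. The atoms N2, C5, H9, C9, N8 and H8 make up a ring of six atoms at the transition state.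

From the structures one would expect the two transfers to differ in kind. The forecaster reasoned that the lone pair on N8 is shared with the carbonyl group, so that H8 should be mildly acidic. It reasoned that H8 would move as a proton toward the basic imine nitrogen at low cost and should go first. The forecaster thought that H9 would have to leave with its bonding pair toward a carbon that is only weakly electrophilic until H8 has arrived. This transfer was expected to be the demanding one and to come second. The forecaster argued that the proton motion would activate C5 for the hydride motion, so that the two events should be coupled and should leave room for no intermediate. The forecaster judged formamide to be a weak hydride donor with a strong bond to break, and it expected only moderate help from the formation of the cumulated product. The barrier was therefore expected to be high, and the saddle point should lie near the middle of the path.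

Two conventions are needed for the walk along the path: energies are given in electronic energy at B3LYP-D3(BJ)/def2-SVP in the gas phase, unless something else is named, and a barrier is counted from the complex of the two partners, and bond orders are Wiberg bond orders in the IAO basis. The place to look on the way up is the pair of bonds that hold H8, set against the pair that hold H9: at 25% of the stretch of the path in which the bonds change the electronic energy at B3LYP-D3(BJ)/def2-SVP in the gas phase is 33.5 kcal/mol above the complex of the two partners, with C5-H9 at 1.71 Å (bond order 0.14), N2-H8 at 1.33 Å (0.36), C9-H9 at 1.16 Å (0.76), N8-H8 at 1.25 Å (0.54). On the position of the saddle point, the transition state comes at 38% of the stretch of the path in which the bonds change. On its character, the blind forecast that the transition state would be central holds: judged by how far the bond changes have come, the transition state is central. For the top of the path the calculation gives a barrier of 39.1 kcal/mol in electronic energy above the complex of the two partners at B3LYP-D3(BJ)/def2-SVP in the gas phase. On the same geometries it gives a barrier of 46.5 kcal/mol in electronic energy above the complex of the two partners at ωB97M-V/def2-TZVP//B3LYP-D3(BJ)/def2-SVP in the gas phase. As for the height, the blind forecast of 38.0 kcal/mol for the barrier in electronic energy above the complex of the two partners at B3LYP-D3(BJ)/def2-SVP in the gas phase came out 1.1 kcal/mol too low, which counts as a hit.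

Which hydrogen moves when? For the proton-like hydrogen, N8-H8 reaches half of its change at 30% of the stretch of the path in which the bonds change, and N2-H8 reaches half of its change at 31% of that stretch. For the hydrogen that travels between the carbons, C9-H9 reaches half of its change at 49% of that stretch, and C5-H9 reaches half of its change at 50% of that stretch. On the sequence, the blind forecast that N8-H8 would change before C9-H9 along the path holds: along the path C9-H9 lags behind N8-H8. On the course of the path, the forecast that the path would run in one stage holds: the path has a single stage. What remains is to see where the four bonds to hydrogen stand at the product end: at 99% of the stretch of the path in which the bonds change the electronic energy at B3LYP-D3(BJ)/def2-SVP in the gas phase is 14.6 kcal/mol above the complex of the two partners, with C5-H9 at 1.13 Å (bond order 0.88), N2-H8 at 1.02 Å (0.88), C9-H9 at 1.89 Å (0.05), N8-H8 at 1.96 Å (0.05).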